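On first seeing the two structures the forecaster thought them a mismatched pair.

So what exactly is to react? The step is `C[c:1]1[cH:8][cH:4]c(=O)o[cH:3]1.C[C:5]#[C:2]C(F)(F)F>>C[C:1]1=[CH:8][C@H:4]2C(=O)O[C@@H:3]1[C:5](C)=[C:2]2C(F)(F)F`. As drawn, from left to right, this step is a Diels-Alder reaction of a 2-pyrone with an alkyne. Partner A is `C[c:1]1[cH:8][cH:4]c(=O)o[cH:3]1`, which bears C1, C3, C4 and C8, and partner B is `C[C:5]#[C:2]C(F)(F)F`, which bears C2 and C5.

Which atoms meet? Partner A is a six-membered ring that holds one ring oxygen and a carbonyl group. C3 stands next to the ring oxygen, C4 stands next to the carbonyl carbon, C1 carries the methyl group, and C8 lies between C1 and C4. In partner B, C5 carries a methyl group and C2 carries the trifluoromethyl group. Two bonds form, C4-C2 and C3-C5, and they tie C3 and C4 across the ring to the two alkyne carbons. C2-C5 is a triple bond in partner B and a double bond in the product, where C8-C1 is drawn as a double bond as well. The ester group stays and now bridges C3 and C4.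

How high should the barrier be? The forecaster reasoned that the conjugated lactone would make the ring diene electron-poor. It reasoned that the trifluoromethyl group would make the alkyne electron-poor too. It concluded that neither partner should activate the other strongly. The forecaster argued that alkynes should be poorer dienophiles than alkenes. It expected a free-energy barrier above what a good dienophile would show.

Would the two new bonds be equal? The forecaster expected them to be unequal. It reasoned that C3 would have the larger coefficient of the diene because it would sit next to the ring oxygen. It reasoned that C5 would meet C3 readily because C5 would carry only a methyl group. The forecaster concluded that C3-C5 should be the more advanced bond and the shorter one. It reasoned that C4-C2 should trail and be the longer bond because the trifluoromethyl group would stand in the way at C2.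

What would the transition state look like? The forecaster judged that mismatched partners should push it somewhat later than a typical early transition state. It concluded that the transition state should be central.

How high is the barrier in the calculation? Unless something else is named, an energy here is a free energy (harmonic, 1 M) at ωB97M-V/def2-TZVP on geometries from B3LYP-D3(BJ)/def2-SVP in the gas phase, and a barrier is counted from the complex of the two partners. The calculation gives a barrier in free energy (harmonic, 1 M) above the complex of the two partners at ωB97M-V/def2-TZVP//B3LYP-D3(BJ)/def2-SVP in the gas phase that comes to 31.7 kcal/mol. The blind forecast of 30.0 kcal/mol for the barrier in free energy (harmonic, 1 M) above the complex of the two partners at ωB97M-V/def2-TZVP//B3LYP-D3(BJ)/def2-SVP in the gas phase was 1.7 kcal/mol too low, which counts as a hit.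

With the height settled, where does the step end? The step as a whole has a reaction energy of -29.0 kcal/mol in free energy (harmonic, 1 M) between the minima at the two ends of the path at ωB97M-V/def2-TZVP//B3LYP-D3(BJ)/def2-SVP in the gas phase.

How long are the new bonds at the top of the climb? The optimised transition state has a C4-C2 distance of 2.24 Å at the transition state. The forecast of 2.35 Å for C4-C2 was 0.11 Å too long, which counts as a hit. The other new bond comes in with a C3-C5 distance of 2.25 Å. The forecast of 2.15 Å for C3-C5 was 0.10 Å too short, which counts as a hit. The product end of the path has a C4-C2 distance of 1.53 Å at the product end of the path and a C3-C5 distance of 1.53 Å.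

What do the frontier orbitals of the separate molecules offer? Partner A has the HOMO of partner A at -6.5 eV at B3LYP-D3(BJ)/def2-SVP and the LUMO of partner A at -1.8 eV at B3LYP-D3(BJ)/def2-SVP. Partner B has the HOMO of partner B at -8.2 eV at B3LYP-D3(BJ)/def2-SVP and the LUMO of partner B at 0.1 eV at B3LYP-D3(BJ)/def2-SVP. The gap from the HOMO of partner A to the LUMO of partner B at B3LYP-D3(BJ)/def2-SVP, 6.6 eV, and the gap from the HOMO of partner B to the LUMO of partner A at B3LYP-D3(BJ)/def2-SVP, 6.4 eV, are about the same.

Does charge pass between the partners on the way to the transition state? Charges are IAO charges and bond orders are Wiberg bond orders in the IAO basis, at B3LYP-D3(BJ)/def2-SVP. Partner A has given up 0.07 e of charge at the transition state, and partner B has taken up 0.07 e of charge at the transition state. Atom by atom, the ring shows C4 with a charge of -0.21 e at the reactant end of the path and C4 with a charge of -0.18 e at the transition state. The alkyne shows C5 with a charge of 0.06 e at the reactant end of the path and C5 with a charge of 0.01 e at the transition state.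

How far have the bonds come at the transition state? The new bonds have reached C4-C2 with a bond order of 0.31 and C3-C5 with a bond order of 0.31. The ring of partner A has C8-C1 with a bond order of 1.40, C4-C8 with a bond order of 1.42 and C1-C3 with a bond order of 1.37. The alkyne bond shows C2-C5 with a bond order of 2.38. Along the path C3-C5 and C4-C2 change together, and along the path the bonds change in one stage. At the transition state, C3-C5 and C4-C2 are about equally far along. The two forming bonds have made 32% of their change in bond order on average at the transition state. The blind forecast that the transition state would be central does not hold: this is an early transition state.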